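What happens to the bonds, and how high is the barrier, when this nitrile sulfide meets this alkene?

Let us begin with the drawing and read it slowly, atom by atom: `c1ccc([C:6]#[N+:4][S-:8])cc1.COC[C:5](C)=[CH2:3]>>COC[C@:5]1(C)[C:6](c2ccccc2)=[N:4][S:8][CH2:3]1`. In the sulfur-bearing partner, C6 carries a phenyl ring and is joined by a triple bond to N4. N4 bears a formal positive charge, and its other neighbour, S8, bears a formal negative charge. So C6, N4 and S8 form a chain of three atoms, with the charges on its middle atom and on its sulfur end. In the alkene, C5 and C3 are joined by a double bond. C5 carries a methyl group and a methoxymethyl group, while C3 is a plain methylene end. The methoxy group and the phenyl ring appear unchanged on the right-hand side.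

As drawn, from left to right, this step is a 1,3-dipolar cycloaddition of a nitrile sulfide to an alkene.

Now compare the two sides. Two bonds form: C6-C5 and S8-C3. C5-C3 drops to a single bond. C6-N4 is drawn triple on the left and double on the right. The product, `COC[C@@:5]1(C)[CH2:3][S:8][N:4]=[C:6]1c1ccccc1`, holds a five-membered ring and carries no formal charges. In the drawn product, C5 has four carbon neighbours, and S8 is bonded to N4 and C3.

That is what the drawing can tell us, and the calculation takes over from here. Unless something else is named, barriers are counted from the complex of the two partners and given in electronic energy, in the gas phase, at B3LYP-D3(BJ)/def2-SVP. Also, charges are IAO charges and bond orders are Wiberg bond orders in the IAO basis.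

Take the atom pairs C6 with C5 and S8 with C3: the point at 3% of the stretch of the path in which the bonds change has an electronic energy at B3LYP-D3(BJ)/def2-SVP in the gas phase of 9.6 kcal/mol above the complex of the two partners, with 2.77 Å for C6-C5 (bond order 0.04), 2.89 Å for S8-C3 (0.07).

Where does the transition state lie? The transition state lies at 41% of the stretch of the path in which the bonds change.

How high is the barrier at that point? The calculation gives a barrier that comes to 16.6 kcal/mol above the complex of the two partners, in electronic energy at B3LYP-D3(BJ)/def2-SVP in the gas phase. Beside it stands a barrier that comes to 18.6 kcal/mol above the complex of the two partners, in electronic energy at ωB97M-V/def2-TZVP//B3LYP-D3(BJ)/def2-SVP in the gas phase.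

How far have the two forming bonds come at the transition state? The two forming bonds have made 31% of their change in bond order at the transition state, on average: by that measure (under 40% early, over 60% late) it is early; where it lies on the way, in per cent of the stretch, is another measure.

The path runs in one stage.

Keep your eye on C6-C5 and S8-C3 once more: the point at 75% of the stretch of the path in which the bonds change has an electronic energy at B3LYP-D3(BJ)/def2-SVP in the gas phase of 1.8 kcal/mol above the complex of the two partners, with 1.84 Å for C6-C5 (bond order 0.75), 2.31 Å for S8-C3 (0.76).

At 75% of that stretch the path is not yet at its end: the energy there lies 29.7 kcal/mol above the minimum at the product end of the path. The whole step has a reaction energy that comes to -27.9 kcal/mol between the minima at the two ends of the path, in electronic energy at B3LYP-D3(BJ)/def2-SVP in the gas phase. This step's reaction energy is better taken from ωB97M-V/def2-TZVP, which on the same geometries gives -38.6 kcal/mol.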